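The nitrile oxide `C[C:9]#[N+:4][O-:1]` carries a methyl group on C9, and its chain of C9, N4 and O1 has a formal positive charge on N4 and a formal negative charge on O1. The nitrile `CN(C)[C:5]#[N:3]` carries a dimethylamino group on C5, whose nitrogen is bonded directly to that carbon, and N3 is the terminal atom of the cyano group. The reaction as drawn is `C[C:9]#[N+:4][O-:1].CN(C)[C:5]#[N:3]>>CN(C)[c:5]1[o:1][n:4][c:9](C)[n:3]1`. The step drawn here, read from left to right, is a 1,3-dipolar cycloaddition of a nitrile oxide to a nitrile. Two bonds form: C9-N3 joins the carbon of the nitrile oxide to the nitrile nitrogen, and O1-C5 joins the oxygen to the cyano carbon. C9-N4 and N3-C5, each drawn triple in its reactant, become bonds of a new five-membered ring, in which C9 bears the methyl group and C5 the dimethylamino group. Counted from the separated molecules: electronic energies, gas phase, geometries from B3LYP-D3(BJ)/def2-SVP throughout. Between M06-2X/def2-TZVP and ωB97M-V/def2-TZVP this step's barrier moves by -2.9 kcal/mol: from 15.0 kcal/mol to 12.1 kcal/mol. Over 66 steps of the class, computed alike, that change has a median of -2.9 kcal/mol; its middle eight tenths run from -3.3 kcal/mol to -2.3 kcal/mol: this step lies inside that span. For a next step of this class computed alike, add the class's median to its barrier at M06-2X/def2-TZVP and allow 0.6 kcal/mol either way for the barrier at ωB97M-V/def2-TZVP: the sum lay that near in eight of ten or more of the steps counted. If nothing is added, this step's barrier at M06-2X/def2-TZVP is 2.9 kcal/mol off the one at ωB97M-V/def2-TZVP; once the median is added the distance is 0.0 kcal/mol (the sum: 12.1 kcal/mol): within the allowance. This step belongs to the 66 steps counted.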